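Student: How high is the barrier of this elimination, and how much does the answer depend on the level at which I ask?

Tutor: Begin with the bonds. In `C[C:8](C)([CH3:5])[N+:3](C)(C)[O-:2]` the oxygen O2 carries a formal negative charge and sits on N3, which carries the positive one. N3 is bonded to C8, and C8 bears the methyl carbon C5 with its hydrogen H5. To reach `C[C:8](C)=[CH2:5]` and `C[N:3](C)[OH:2]`, four things must happen in the same step. H5-O2 forms. H5-C5 breaks. C8-N3 breaks. C5-C8 rises to a double bond. Follow the atoms round: O2, N3, C8, C5, H5 and back to O2. At the saddle point these reacting atoms form a ring of five atoms, and the hydrogen passes from carbon to oxygen inside it.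

Now to the energies, and here a convention is needed. For everything that comes, the level is B3LYP-D3(BJ)/def2-SVP in the gas phase and the energies are given in electronic energy, unless something else is named; a barrier is counted from the reactant at its lowest located minimum. The saddle point and the minima on both sides were optimised at that level, and every other level is a single point on those same geometries.

Two things are open. What does the barrier do when we leave the geometry's own level for each of the others? And where does the barrier stand at each of them?

Take the shifts one level after another, keeping the basis set of the geometry for the moment. According to the calculation, in electronic energy in the gas phase, the change from B3LYP-D3(BJ)/def2-SVP to M06-2X/def2-SVP//B3LYP-D3(BJ)/def2-SVP raises the barrier, counted from the reactant at its lowest located minimum, by 8.3 kcal/mol. Going on to the next name, in electronic energy in the gas phase, the change from B3LYP-D3(BJ)/def2-SVP to PBE0-D3(BJ)/def2-SVP//B3LYP-D3(BJ)/def2-SVP raises the barrier, counted from the reactant at its lowest located minimum, by 2.1 kcal/mol. For the third of this group, in electronic energy in the gas phase, the change from B3LYP-D3(BJ)/def2-SVP to ωB97M-V/def2-SVP//B3LYP-D3(BJ)/def2-SVP raises the barrier, counted from the reactant at its lowest located minimum, by 6.9 kcal/mol. Then the basis set changes as well, and the calculation finds that in electronic energy in the gas phase, the change from B3LYP-D3(BJ)/def2-SVP to ωB97M-V/def2-TZVP//B3LYP-D3(BJ)/def2-SVP raises the barrier, counted from the reactant at its lowest located minimum, by 10.4 kcal/mol.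

With the shifts in hand, we can set the barriers themselves side by side in the same order. The calculation finds that the barrier in electronic energy above the reactant at its lowest located minimum in the gas phase, always with the saddle point and the minima on both sides as optimised at B3LYP-D3(BJ)/def2-SVP, comes to 16.8 kcal/mol at B3LYP-D3(BJ)/def2-SVP, 25.1 kcal/mol at M06-2X/def2-SVP, 18.9 kcal/mol at PBE0-D3(BJ)/def2-SVP, 23.7 kcal/mol at ωB97M-V/def2-SVP and 27.1 kcal/mol at ωB97M-V/def2-TZVP.

The reaction energies are a separate matter, counted between the amine oxide and the two separate products. How does the balance of the step stand at the geometry's own level? The calculation gives a 4.1 kcal/mol reaction energy in electronic energy between the separate, relaxed molecules of the two sides at B3LYP-D3(BJ)/def2-SVP in the gas phase. On the same geometries the next level gives a 5.6 kcal/mol reaction energy in electronic energy between the separate, relaxed molecules of the two sides at M06-2X/def2-SVP//B3LYP-D3(BJ)/def2-SVP in the gas phase. After that the calculation gives a 7.7 kcal/mol reaction energy in electronic energy between the separate, relaxed molecules of the two sides at PBE0-D3(BJ)/def2-SVP//B3LYP-D3(BJ)/def2-SVP in the gas phase. Then comes a 5.5 kcal/mol reaction energy in electronic energy between the separate, relaxed molecules of the two sides at ωB97M-V/def2-SVP//B3LYP-D3(BJ)/def2-SVP in the gas phase. The final entry of the series is a 4.5 kcal/mol reaction energy in electronic energy between the separate, relaxed molecules of the two sides at ωB97M-V/def2-TZVP//B3LYP-D3(BJ)/def2-SVP in the gas phase.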